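The bonds to be made and broken carry the atom labels of the reaction as drawn: `C[C:3]#[N+:8][CH2-:2].C/[CH:4]=[N:1]/C>>C[C:3]1=[N:8][CH2:2][N:1](C)[C@H:4]1C`. The step drawn here, read from left to right, is a 1,3-dipolar cycloaddition of a nitrile ylide to an imine. The nitrile ylide `[CH2-:2][N+:8]#[C:3]C` is drawn with a carbon-nitrogen triple bond, with the formal positive charge on N8 and the formal negative charge on C2, a methylene end. A methyl group sits on C3. In the imine `C/[CH:4]=[N:1]/C`, C4 carries a methyl group and a hydrogen, and N1 carries a methyl group. Two new bonds join the molecules: C3-C4 forms between the ylide carbon with the methyl group and the imine carbon, and C2-N1 forms between the methylene end and the imine nitrogen. No bond is lost outright. C4-N1 drops to a single bond, and the triple bond of the ylide stands as a carbon-nitrogen double bond on the product side. The product `C[C:3]1=[N:8][CH2:2][N:1](C)[C@H:4]1C` is one molecule with a ring of five atoms and no formal charge. C4 is a stereocentre there, drawn with one configuration. Both reaction energies are differences between the separate, relaxed molecules of the two sides, product side less reactant side; the geometries, the harmonic frequencies and the energies all come from one level, B3LYP-D3(BJ)/def2-SVP in the gas phase; the class is one in which two molecules become one. The correction of this step is +6.0 kcal/mol: its reaction energy is -61.9 kcal/mol in electronic energy and -55.9 kcal/mol with zero-point energy. The correction is a change in zero-point energy, the energy that every vibration keeps even at absolute zero: one molecule made from two has more vibrations than the two had together. Across all classes, over 22,029 computed steps in which two molecules become one (none larger than 28 non-hydrogen atoms), the median correction is +4.5 kcal/mol, four in five from +3.4 kcal/mol to +5.6 kcal/mol; for a step whose class is not counted, that gives: electronic reaction energy plus 4.5 kcal/mol, margin 1.1 kcal/mol. That margin comes from the classes counted, most of them cycloadditions, and holds less often outside them. In this class by itself 45 steps are counted: a median correction of +5.9 kcal/mol, with four in five from +5.7 kcal/mol to +6.5 kcal/mol; this step's own correction lies inside that range. To estimate the reaction energy with zero-point energy of a further step of this class, add 5.9 kcal/mol to its electronic reaction energy and allow 0.6 kcal/mol (how far that range reaches from its median); a margin here is on the correction alone, not on the reaction energy's own accuracy. This step by the coarser rule: -57.4 kcal/mol, against -55.9 kcal/mol from the calculation, a gap of 1.5 kcal/mol, outside that rule's margin of 1.1 kcal/mol. The class's rule on this step: -61.9 kcal/mol plus 5.9 kcal/mol gives -56.0 kcal/mol, 0.1 kcal/mol from the computed -55.9 kcal/mol, inside the class's margin of 0.6 kcal/mol; here the class's rule comes nearer.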